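`FC(F)[C:4](C(F)F)=[O+:9][O-:8].C[OH:6]`

Who holds H6 at the saddle point, O6 or O8?

I start with the drawing: `FC(F)[C:4](C(F)F)=[O+:9][O-:8].C[OH:6]>>C[O:6][C:4](C(F)F)(C(F)F)[O:9][OH:8]`. As drawn, from left to right, this step is an addition of the O-H bond of a single water or alcohol molecule across a carbonyl oxide, computed in the gas phase. Partner A is `[O-:8][O+:9]=[C:4](C(F)F)C(F)F`, which bears C4, O8 and O9, and partner B is `C[OH:6]`, which bears H6 and O6.

Now I read the structures, atom by atom. C4 carries two difluoromethyl groups and a double bond to O9. O9 bears a formal plus charge and O8 a formal minus charge. O6 carries a methyl group and H6. On the right, C4 has four single bonds, and a chain runs from C4 through O9 and O8 to H6. So C4-O6 forms, O8-H6 forms and O6-H6 breaks. Two bonds form, one breaks, and C4-O9 drops to a single bond. That is my list of changes, and I stick to it.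

Three questions stay open. Does the path pause at an intermediate? Where does H6 stand at the top? Which partner hands over electrons?

I take the path itself. The path runs in one stage.

Next I look at the geometry of the saddle point. H6 sits with O6: O6-H6 at the transition state, 1.04 Å, is shorter than O8-H6, 1.58 Å. My reference for that bond is O6-H6 measuring 0.98 Å at the reactant end of the path. That settles my opening question.

Now the heavy atoms. The saddle point has C4-O6 measuring 2.06 Å at the transition state. The end point for this bond is C4-O6 measuring 1.39 Å at the product end of the path.

I want the electrons' side of this as well. The charges are IAO charges and the bond orders are of Wiberg's kind, in the IAO basis, at B3LYP-D3(BJ)/def2-SVP. How far has each bond come? C4-O6 stands at 26% of its change in bond order at the transition state, O8-H6 stands at 18% of its change in bond order and O6-H6 stands at 17% of its change in bond order. O8-H6 and O6-H6 are about equally far along at the transition state, and along the path O8-H6 and O6-H6 change together. What about the double bond at C4? The saddle point has C4-O9 with a bond order of 1.44 at the transition state. I place the whole structure on the path now: on average the three forming and breaking bonds stand at 21% of their change in bond order, and the saddle point is early.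

Which partner gives electrons? Partner B has given up 0.10 e of charge at the transition state, and partner A has taken up 0.10 e of charge at the transition state. I check the frontier orbitals on the same question. Between them, the gap from the HOMO of partner A to the LUMO of partner B at B3LYP-D3(BJ)/def2-SVP, 9.0 eV, is larger than the gap from the HOMO of partner B to the LUMO of partner A at B3LYP-D3(BJ)/def2-SVP, 3.7 eV.

I turn to the energies. Unless something else is named, an energy here is an electronic energy at ωB97M-V/def2-TZVP on geometries from B3LYP-D3(BJ)/def2-SVP in the gas phase and a barrier is counted from the complex of the two partners. What does it cost to bend each partner into shape? The electronic distortion energy of partner A at B3LYP-D3(BJ)/def2-SVP in the gas phase, 13.6 kcal/mol, is larger than that of partner B, 3.0 kcal/mol. Against that cost stands an electronic interaction energy of -28.7 kcal/mol between the two distorted partners at the transition state at B3LYP-D3(BJ)/def2-SVP in the gas phase.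

How high is the barrier? The calculation gives a 2.2 kcal/mol barrier above the complex of the two partners, in electronic energy at ωB97M-V/def2-TZVP//B3LYP-D3(BJ)/def2-SVP in the gas phase.

Where does the step end? The computed path ends at a reaction energy of -46.3 kcal/mol between the minima at the two ends of the path, in electronic energy at ωB97M-V/def2-TZVP//B3LYP-D3(BJ)/def2-SVP in the gas phase.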